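`C/[N:5]=[N+:2](\C)[N-:9]C(=O)C(F)F.Br[C:7]#[CH:4]>>C[N:5]1[N:2](C)[N:9](C(=O)C(F)F)[C:7](Br)=[CH:4]1`

`C/[N:5]=[N+:2](\C)[N-:9]C(=O)CC#N.Br[C:7]#[CH:4]>>C[N:5]1[N:2](C)[N:9](C(=O)CC#N)[C:7](Br)=[CH:4]1`

As drawn, from left to right, either reaction is a 1,3-dipolar cycloaddition of an azimine to an alkyne.

Both the difluoromethyl member and the cyanomethyl member use the same alkyne, bromoethyne, in which C7 carries the bromine and C4 carries the hydrogen. Each azimine has the same chain of three nitrogen atoms: N5 carries a methyl group and is double-bonded to N2, N2 carries another methyl group and a formal positive charge, and N9 carries a formal negative charge and an acyl group. Two bonds form in each reaction: N5-C4 and N9-C7. These close a ring of five atoms, in the sequence N5, N2, N9, C7, C4. N5-N2 drops to a single bond, and the triple bond C4-C7 becomes a double bond. No bond breaks as drawn, and the formal charges on N2 and N9 disappear. The one change lies in the acyl group on N9. Its carbonyl carbon is bonded to a difluoromethyl group in the difluoromethyl member and to a cyanomethyl group in the cyanomethyl member. This group stands on no atom that gains a bond but on a neighbour of one: the carbonyl carbon lies between it and N9. Each product is a neutral ring bearing methyl groups on N5 and N2, bromine on C7, hydrogen on C4 and the acyl group on N9.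

Either member's barrier starts from the separated molecules; the geometries come from the gas phase for both media; at 1.0 kcal/mol or less a gap counts as too close to call; the kind of energy and the level stay the same throughout: electronic energy, at B3LYP-D3(BJ)/def2-SVP. The difluoromethyl member's barrier stands at 7.1 kcal/mol and the cyanomethyl member's at 7.6 kcal/mol in the gas phase; the gap, 0.5 kcal/mol, is too close to call. The barriers in a conductor-like polarizable continuum model of acetonitrile are 10.7 kcal/mol for the difluoromethyl member and 9.6 kcal/mol for the cyanomethyl member; the cyanomethyl member's is the lower by 1.1 kcal/mol. The change from the gas phase to the conductor-like model of acetonitrile moves the difluoromethyl member's barrier by +3.6 kcal/mol and the cyanomethyl member's by +2.0 kcal/mol; the gap between the two, counted as the cyanomethyl member's barrier less the difluoromethyl member's, changes from +0.5 kcal/mol to -1.1 kcal/mol, by 1.6 kcal/mol. Taking the counted pairs of the class together, 354 pairs of 297 reactions, the median size of a barrier's move is 3.7 kcal/mol, that of a gap's move 1.1 kcal/mol; 2.1 kcal/mol or less is the move of eight gaps in ten; of the 213 pairs whose gap is called in the gas phase, the order in the conductor-like model of acetonitrile is the same in 173, the reverse in 2 and too close to call in 38; this pair is one of those counted. Should a further pair of this class come up, the gap in the gas phase stands for the gap in the conductor-like model of acetonitrile, give or take 2.1 kcal/mol in eight cases of ten; a barrier by itself moves by 3.7 kcal/mol in the median, at least twice as far as a gap (1.1 kcal/mol); what is counted is what the change of medium does to a pair's gap, not the error of the continuum model. For this pair the gap's move is 1.6 kcal/mol: within the 2.1 kcal/mol that covers eight cases of ten; and an order that cannot be called in the gas phase is called in the conductor-like model of acetonitrile: the lower barrier is the cyanomethyl member's.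

How often such an estimate holds was counted on some computed cases of the class; for further cases it may hold less often.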